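The bonds to make in `CC(=O)[CH:5]=[N+:6]=[N-:8].CC(=O)[C:3]#[CH:1]>>CC(=O)[C@H:5]1[N:6]=[N:8][CH:1]=[C:3]1C(C)=O` are C5-C3 and N8-C1, and nothing has to break outright. Take the partners one at a time. In `CC(=O)[CH:5]=[N+:6]=[N-:8]`, C5 carries one hydrogen and an acetyl group and is double-bonded to N6, which bears the formal plus charge. N6 is in turn double-bonded to the end nitrogen N8, which bears the formal minus charge. That gives a chain of three atoms, C5, N6 and N8, with a carbon at one end and a nitrogen at the other. In `[CH:1]#[C:3]C(C)=O`, the triple bond C3-C1 joins a carbon with an acetyl group, C3, to a carbon with a hydrogen, C1. That gives a unit of two atoms to bridge the ends of the chain.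

The drawing says which end goes where. C5 bonds to C3, the carbon with the acetyl group, and N8 bonds to C1, the carbon with the hydrogen. C5-N6 drops to a single bond, and C3-C1 goes from triple to double as drawn. The result is `CC(=O)[C:3]1=[CH:1][N:8]=[N:6][C@@H:5]1C(C)=O`, with a ring of five atoms as drawn, running C5, N6, N8, C1, C3 and back to C5. N6 and N8 carry no formal charge in this ring. C5 is now a ring carbon with four different groups on it, its hydrogen and its acetyl group among them. The two acetyl groups end up on neighbouring ring carbons, C5 and C3.

For a synthetic chemist the bookkeeping is pleasant: no atom is lost, no hydrogen changes place, both nitrogens stay in the molecule, and no by-product is drawn. At the saddle point between these structures, the reacting atoms form a ring of five atoms.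

Each number in a solvent rests on single points at the gas-phase geometries, in electronic energy at B3LYP-D3(BJ)/def2-SVP, and is set against the gas phase; the barrier is counted from the complex of the two partners; up to 0.5 kcal/mol counts as about the same. For this ring closure, the calculation gives a barrier of 19.4 kcal/mol in the gas phase. For acetonitrile, the conductor-like model raises the barrier by 0.6 kcal/mol; SMD lowers it by 0.1 kcal/mol: the second counts as about the same as in the gas phase. For toluene, the conductor-like model raises the barrier by 0.4 kcal/mol; SMD lowers it by 0.1 kcal/mol: both count as about the same as in the gas phase. In the conductor-like model the barrier comes out about the same in acetonitrile and in toluene: 0.2 kcal/mol apart. Charges are IAO charges. The labelled atoms are C5, N6 and N8 of the three-atom chain and C3 and C1 of the former triple bond, where C5-C3 and N8-C1 form, C5-N6 drops to a single bond and C3-C1 goes from triple to double. At the transition state the labelled atoms bear 0.17 e less charge, signs aside, than at the reactant end of the path. Take 100 steps computed alike whose labelled atoms bear over 0.10 e less charge, signs aside, at the transition state: acetonitrile in the conductor-like model lowers the barrier in 31 of them, leaves it about the same in 35 and raises it in 34; this step is among the 34 with the higher barrier; in SMD acetonitrile leaves this step's barrier about the same.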